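The diene `C[C:7]1=[CH:1]C[CH:5]=[CH:9]1` carries a methyl group on C7, next to its reacting end C1; its other reacting end is C5. The aldehyde `FC(F)[CH:3]=[O:8]` carries a difluoromethyl group on its carbonyl carbon C3, and the aldehyde `CC(=O)OC[CH:3]=[O:8]` carries an acetoxymethyl group there. That group is the one change, and it sits directly on an atom that gains a bond. In the difluoromethyl group the carbon joined to C3 bears two fluorine atoms; in the acetoxymethyl group that carbon bears the ester oxygen.

The reaction of the first member as drawn is `C[C:7]1=[CH:1]C[CH:5]=[CH:9]1.FC(F)[CH:3]=[O:8]>>C[C:7]1=[CH:9][C@@H:5]2C[C@H:1]1[C@H:3](C(F)F)[O:8]2`. C1-C3 and C5-O8 form, C3-O8 drops to a single bond, C7-C9 rises to a double bond, and C1-C7 and C9-C5 drop to single bonds.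

What should the change do to the barrier? The forecaster reasoned that a group pulling electron density from C3 would make the carbonyl a better acceptor and so lower the barrier. It argued that two fluorines on the neighbouring carbon should pull harder than a single ester oxygen. The forecaster concluded that the difluoromethyl member would have the lower barrier, and it guessed the size of the gap as well.

Here the level is ωB97M-V/def2-TZVP//B3LYP-D3(BJ)/def2-SVP in the gas phase, energies are told in electronic energy and a barrier is measured from the separated molecules, save where something else is named. The blind forecast that the difluoromethyl member would have the lower barrier holds: the barrier in electronic energy above the separated molecules at ωB97M-V/def2-TZVP//B3LYP-D3(BJ)/def2-SVP in the gas phase for the acetoxymethyl member, 16.6 kcal/mol, is higher than that for the difluoromethyl member, 11.2 kcal/mol. On the size of the gap, the blind forecast of 3.0 kcal/mol for the gap by which the difluoromethyl member would lie below the other, both barriers taken in electronic energy above the separated molecules at ωB97M-V/def2-TZVP//B3LYP-D3(BJ)/def2-SVP in the gas phase, came out 2.4 kcal/mol too small. Read from one member to the other, the barrier in electronic energy above the separated molecules at ωB97M-V/def2-TZVP//B3LYP-D3(BJ)/def2-SVP in the gas phase of the acetoxymethyl member lies 5.4 kcal/mol above that of the difluoromethyl member.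

Now the transition states. The charges are IAO charges and the bond orders are of Wiberg's kind, in the IAO basis, at B3LYP-D3(BJ)/def2-SVP. The transition state is central in both members.

Which forming bond has come further in each member? The changed group stands on C3. The bond to ask about next is C1-C3, set against C5-O8. At the transition state of the difluoromethyl member, C5-O8 is less advanced than C1-C3, and C1-C3 is further along than C5-O8 at the transition state of the acetoxymethyl member. The two members are about the same in the mean share of their change in bond order that the two forming bonds have made, the charge on C1, the charge on C5, the charge on O8 and the synchronicity, all at the transition state.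

What of C3 itself, the atom that bears the group? There, the charge on C3 at the transition state of the difluoromethyl member, 0.12 e, is more negative than that at the transition state of the acetoxymethyl member, 0.15 e.

Where does the step end? Across the whole reaction, the reaction energy in electronic energy between the separate, relaxed molecules of the two sides at ωB97M-V/def2-TZVP//B3LYP-D3(BJ)/def2-SVP in the gas phase for the acetoxymethyl member, -14.8 kcal/mol, is higher than that for the difluoromethyl member, -20.4 kcal/mol.

One comparison of barriers remains: the barrier in electronic energy above the separated molecules at B3LYP-D3(BJ)/def2-SVP in the gas phase for the difluoromethyl member, 6.5 kcal/mol, is lower than that for the acetoxymethyl member, 12.3 kcal/mol.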